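Two bonds have to be made in `Fc1ccc([C:8]#[N+:3][O-:5])cc1.N#C[C:9]#[C:6]C#N>>N#C[c:9]1[c:8](-c2ccc(F)cc2)[n:3][o:5][c:6]1C#N`: C8-C9 and O5-C6. On the left, C8 bears the fluorinated benzene ring and stands in a triple bond to N3. N3 carries the positive charge and is bonded to O5, which carries the negative one. In the other partner, C9 and C6 are joined by a triple bond, and each of them bears a cyano group. On the right, C8, N3, O5, C6 and C9 make up one ring, the fluorinated benzene ring remains on C8, and the cyano groups remain on C9 and C6.

The step drawn here, read from left to right, is a 1,3-dipolar cycloaddition of a nitrile oxide to an alkyne.

Where on the energy surface does the calculation work? The saddle point and the minima on both sides were optimised at B3LYP-D3(BJ)/def2-SVP, and at the saddle point the reacting atoms form a ring of five atoms. Every other level enters as a single point on those geometries.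

How high is the saddle point above the two starting molecules? The setting, unless another is named: electronic energy, B3LYP-D3(BJ)/def2-SVP, the gas phase, with a barrier measured from the separated molecules. The calculation finds a barrier of 7.7 kcal/mol in electronic energy above the separated molecules at B3LYP-D3(BJ)/def2-SVP in the gas phase.

What do the other levels make of this same saddle point? There are three of them to go through, one after another. The first single point comes out with a barrier of 12.9 kcal/mol in electronic energy above the separated molecules at B3LYP/6-31G(d)//B3LYP-D3(BJ)/def2-SVP in the gas phase. Next stands a barrier of 11.8 kcal/mol in electronic energy above the separated molecules at ωB97X-D/6-311+G(d,p)//B3LYP-D3(BJ)/def2-SVP in the gas phase. The remaining one yields a barrier of 12.8 kcal/mol in electronic energy above the separated molecules at ωB97X-D/def2-TZVP//B3LYP-D3(BJ)/def2-SVP in the gas phase.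

And the step as a whole, from the two partners to the ring? Its energy has to be read at each level too. The geometry's own level brings a reaction energy that comes to -74.3 kcal/mol in electronic energy between the separate, relaxed molecules of the two sides at B3LYP-D3(BJ)/def2-SVP in the gas phase. Beside it stands a reaction energy that comes to -70.6 kcal/mol in electronic energy between the separate, relaxed molecules of the two sides at B3LYP/6-31G(d)//B3LYP-D3(BJ)/def2-SVP in the gas phase. Then comes a reaction energy that comes to -77.9 kcal/mol in electronic energy between the separate, relaxed molecules of the two sides at ωB97X-D/6-311+G(d,p)//B3LYP-D3(BJ)/def2-SVP in the gas phase. The list closes with a reaction energy that comes to -78.0 kcal/mol in electronic energy between the separate, relaxed molecules of the two sides at ωB97X-D/def2-TZVP//B3LYP-D3(BJ)/def2-SVP in the gas phase.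

How far does each single-point barrier lie from the barrier at the level of the geometry? The three levels are taken in the same sequence as before. In electronic energy in the gas phase, the change from B3LYP-D3(BJ)/def2-SVP to B3LYP/6-31G(d)//B3LYP-D3(BJ)/def2-SVP raises the barrier, counted from the separated molecules, by 5.2 kcal/mol. For the next one, in electronic energy in the gas phase, the change from B3LYP-D3(BJ)/def2-SVP to ωB97X-D/6-311+G(d,p)//B3LYP-D3(BJ)/def2-SVP raises the barrier, counted from the separated molecules, by 4.1 kcal/mol. And for the last of the three, in electronic energy in the gas phase, the change from B3LYP-D3(BJ)/def2-SVP to ωB97X-D/def2-TZVP//B3LYP-D3(BJ)/def2-SVP raises the barrier, counted from the separated molecules, by 5.1 kcal/mol.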